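On the azide `N#CC[N:7]=[N+:8]=[N-:3]`, N7 carries a cyanomethyl group: a methylene carbon joined to N7 on one side and to a cyano group on the other. N7 is bonded to the central nitrogen N8, and N8 to the terminal nitrogen N3, which carries no substituent. The drawing places a formal positive charge on N8 and a formal negative charge on N3. On the alkyne `COC(=O)[C:2]#[C:1]C(F)(F)F`, C1 and C2 are the two carbons of the triple bond, and each carries one substituent. C2 bears a methyl ester group, attached through its carbonyl carbon, and C1 bears a trifluoromethyl group. Each molecule thus has two different reacting ends: the azide a substituted nitrogen and a bare one, the alkyne an ester-bearing carbon and a trifluoromethyl-bearing carbon.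

The two molecules join at both of these ends. N7-C2 forms between the substituted azide nitrogen and the ester-bearing carbon, and N3-C1 forms between the terminal nitrogen and the trifluoromethyl-bearing carbon. As drawn, no bond breaks, and every atom of both reactants is found in the product `COC(=O)[c:2]1[n:7](CC#N)[n:8][n:3][c:1]1C(F)(F)F`. This product is a triazole, a five-membered ring of three adjacent nitrogen atoms and two carbon atoms, and it carries no formal charges. Going round the ring, the order is N7, N8, N3, C1, C2, and back to N7. The cyanomethyl group stays on N7, now a ring nitrogen next to C2. The ester group stays on C2, between N7 and C1, and the trifluoromethyl group stays on C1, between C2 and N3. N8 and N3 carry no substituent, and the cyano and ester groups are unchanged as drawn.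

A card of this reaction's class is counted over 56 reactions that we have computed ourselves, each with a path that joins its two ends; each is, as drawn, a 1,3-dipolar cycloaddition of an azide to an alkyne; all of them pair an azide with an internal alkyne or ethyne. At ωB97M-V/def2-TZVP//B3LYP-D3(BJ)/def2-SVP in the gas phase, all energies are electronic; a barrier counts from the separated molecules. On the card the middle eight tenths of the barriers run from 15.1 kcal/mol to 21.6 kcal/mol, around a median of 20.0 kcal/mol. With each member left out in turn, the median of the others misses its barrier by 2.0 kcal/mol on the mean and comes within two kcal/mol for 75% of them. For this reaction the estimate, the median of the other members, is 20.0 kcal/mol. Its calculated barrier is 13.9 kcal/mol. Among the card's barriers this one lies under the lower end of the span that holds eight of ten. The estimate is 6.1 kcal/mol too high; this miss is larger than the card's mean error, 2.0 kcal/mol. At the saddle point, for N7-C2 the card's middle eight tenths run from 2.15 Å to 2.30 Å, the card's estimate is 2.23 Å, the calculated length 2.19 Å; for N3-C1 the card's middle eight tenths run from 2.12 Å to 2.25 Å, the card's estimate is 2.16 Å, the calculated length 2.13 Å. As judged by how far its bonds have changed, the saddle point is early.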